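Start with what the forecaster could see, and what stayed hidden. You have the two drawn structures, `[H]/[N:1]=[N:7]\[C:4](=C)/[C:5](N)=N/[H]` on the left and `[H]/N=C(N)/[N+]([C-]=C)=N/[H]` on the right, and the list of bonds that change. No energy, no length and no optimised geometry was on view.

What do the drawings alone tell you? C5 is the carbon that bears an amino group and an imine nitrogen. In the reactant it is bonded to C4, the carbon that also carries the methylene end and the nitrogen N7. In the product C5 is attached to N7. C5-N7 forms and C5-C4 breaks. C4, C5 and N7 are the reacting atoms, and at the saddle point they make a ring of three atoms. No hydrogen changes its place. As drawn, the product has a formal positive charge on N7 and a formal negative charge on C4, while the reactant is drawn with no formal charges at all.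

How did the reasoning go from there? The forecaster reasoned, mistakenly, that the negative charge left on C4 would have nowhere to spread (resonance through N7 can carry it onto N1). It reasoned that the product should therefore lie high above the reactant, and that the barrier should be very high as well. The forecaster concluded that a transition state on such a climb should be late. The forecaster pictured the lone pair of N7 pulling C5 across, with the electron pair of the old bond expected to stay on C4. For the bridged geometry it expected the breaking bond to be stretched beyond a single bond. The forecaster thought that the forming bond should already be fairly short.

Now to the calculation, and geometry comes before energy. Where does C5 sit between its two neighbours? The optimised saddle point has C5-N7 measuring 1.75 Å at the transition state. On that distance, the forecast of 1.75 Å for C5-N7 is exactly the calculated value and counts as a hit. The old bond starts as C5-C4 measuring 1.49 Å at the reactant end of the path, and the saddle point shows C5-C4 measuring 1.96 Å at the transition state. The forecast of 2.05 Å for C5-C4 is 0.09 Å longer than the calculated value and counts as a hit.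

How far along is the exchange of bonds? A word on definitions: the bond orders are of Wiberg's kind, in the IAO basis and the charges are IAO charges, at B3LYP-D3(BJ)/def2-SVP. In these terms C5-N7 stands at 54% of its change in bond order at the transition state, and C5-C4 stands at 63% of its change in bond order. Averaged, the two forming and breaking bonds have made 58% of their change in bond order on average. As to the look of the saddle point, the blind forecast that the transition state would be late does not hold: this is a central transition state.

That leaves the height of the climb. You need the convention before any energy: barriers are counted from the minimum at the reactant end of the path; unless something else is named they are given in electronic energy, in the gas phase, at ωB97M-V/def2-TZVP//B3LYP-D3(BJ)/def2-SVP. The end point of the path comes with a reaction energy of 46.8 kcal/mol in electronic energy between the minima at the two ends of the path at ωB97M-V/def2-TZVP//B3LYP-D3(BJ)/def2-SVP in the gas phase. The calculation finds an 80.0 kcal/mol barrier in electronic energy above the minimum at the reactant end of the path at ωB97M-V/def2-TZVP//B3LYP-D3(BJ)/def2-SVP in the gas phase. For this last item, the blind forecast of 55.0 kcal/mol for the barrier in electronic energy above the minimum at the reactant end of the path at ωB97M-V/def2-TZVP//B3LYP-D3(BJ)/def2-SVP in the gas phase lies 25.0 kcal/mol under the calculated value.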